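In `c1ccc(C[C:7]#[CH:8])nc1.C[S:6][OH:3]>>C[S@@:6](/[CH:8]=[CH:7]/Cc1ccccn1)=[O:3]`, two bonds have to form and one has to break: O3-H3 breaks, H3 moves from oxygen to carbon in the new bond C7-H3, and C8-S6 forms, joining the sulfur to the end carbon of the alkyne. The alkyne partner has its triple bond between C7 and C8. C8 is the terminal carbon and bears one hydrogen, while C7 bears a methylene group, which is attached to the pyridine ring at the carbon next to the ring nitrogen. The other partner is methanesulfenic acid, in which S6 bears a methyl group and a single bond to O3, and O3 bears H3. The product has a double bond between C7 and C8, with the former H3 on C7 and S6 on C8. H3 and S6 stand on the same side of that double bond, and S6 and the methylene group on opposite sides. O3 has no hydrogen in the product and is drawn with a double bond to S6, which bears the methyl group, C8 and O3 as a stereogenic sulfur centre.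

This reaction's class has a card (the numbers of one class's reactions, counted together), which rests on 30 reactions of our own computing; each is, as drawn, a syn addition of a sulfenic acid to an alkyne over five centres, giving the vinyl sulfoxide; all of them pair a terminal alkyne with methanesulfenic acid or another sulfenic acid; the card takes, of each reaction, the path that forms the new stereogenic double bond in the (E) form; in all they have 6 to 12 non-hydrogen atoms. Electronic energies throughout, at ωB97M-V/def2-TZVP//B3LYP-D3(BJ)/def2-SVP in the gas phase; barriers are measured from the separated molecules. The barriers on the card centre on a median of 14.8 kcal/mol and, for eight of ten, stay between 10.9 kcal/mol and 16.9 kcal/mol. The card checks itself: one member is left out and estimated by the median of the rest, and so each in turn; the mean miss is 1.7 kcal/mol, and for 60% of the members the estimate comes within two kcal/mol. Without this reaction in the count the card's median, its estimate, is 14.7 kcal/mol. This reaction's own calculation finds a barrier of 16.9 kcal/mol. Held against the range that eight in ten of the card's barriers fill, this barrier lies at its upper edge, within 0.1 kcal/mol of that end. By 2.2 kcal/mol the estimate is too low: a miss larger than the card's mean error, 1.7 kcal/mol. At the saddle point, for C7-H3 eight of ten of the card's reactions have 1.43 Å to 1.56 Å, the card estimates 1.46 Å, and the calculation gives 1.47 Å; for C8-S6 eight of ten of the card's reactions have 2.31 Å to 2.37 Å, the card estimates 2.34 Å, and the calculation gives 2.33 Å; for O3-H3 eight of ten of the card's reactions have 1.10 Å to 1.17 Å, the card estimates 1.16 Å, and the calculation gives 1.15 Å.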